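`CC(=O)[CH:9]=[N+:8]=[N-:1].COC(=O)O[CH:6]=[C:2](C)C`

The ring to keep in view has five atoms: C9, N8 and N1 from the diazo compound, C2 and C6 from the alkene. As drawn, the reaction is `CC(=O)[CH:9]=[N+:8]=[N-:1].COC(=O)O[CH:6]=[C:2](C)C>>COC(=O)O[C@@H:6]1[C@H:9](C(C)=O)[N:8]=[N:1][C:2]1(C)C`. On the left, C9 carries a hydrogen and an acetyl group and is double-bonded to N8, which bears the positive formal charge; N8 is double-bonded in turn to N1, which bears the negative one. The alkene has its double bond between C6 and C2. C6 carries a hydrogen and the oxygen of a methyl carbonate group, and C2 carries two methyl groups. On the right, these atoms are closed into a ring: C9 keeps the acetyl group, C6 keeps the carbonate oxygen, C2 keeps both methyl groups, and N8 and N1 are joined by a double bond. Both formal charges are gone.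

As drawn, from left to right, this step is a 1,3-dipolar cycloaddition of a diazo compound to an alkene.

Two bonds form: C9-C6 closes one side of the ring and N1-C2 closes the other. In the drawing, C9-N8 drops to a single bond and C6-C2 drops to a single bond. N8-N1 is drawn double on both sides. Still open from the drawing alone: where the transition state lies, and how the two new bonds share the path.

Some bookkeeping for the numbers. The setting, unless another is named: electronic energy, B3LYP-D3(BJ)/def2-SVP, the gas phase, with a barrier measured from the complex of the two partners. By bond order is meant the Wiberg bond order in the IAO basis.

On the climb, the pairs to watch are C9 with C6 and N1 with C2. 4% into the stretch of the path in which the bonds change, the electronic energy at B3LYP-D3(BJ)/def2-SVP in the gas phase stands at 15.2 kcal/mol above the complex of the two partners; C9-C6 is 2.61 Å long (bond order 0.06), N1-C2 is 2.49 Å long (0.06). Where on this stretch does the transition state lie? 40% of the stretch of the path in which the bonds change lies before the transition state. The transition state for closing C9-C6 and N1-C2 has a barrier of 26.4 kcal/mol in electronic energy above the complex of the two partners at B3LYP-D3(BJ)/def2-SVP in the gas phase. Beside it stands a barrier of 28.6 kcal/mol in electronic energy above the complex of the two partners at ωB97M-V/def2-TZVP//B3LYP-D3(BJ)/def2-SVP in the gas phase. Its shape is s-trans at the carbonyl group on C9: the oxygen lies on the side of its bond to C9 away from the double bond C9-N8.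

How far have C9-C6 and N1-C2 come there, as a pair? Early or late is judged here by the bond orders: on average the two forming bonds have come 37% of their way at the transition state (early under 40%, late over 60%), which makes it early; the place on the way, in per cent of the stretch, is a second measure. Which of the two has come further at that point? N1-C2 and C9-C6 are about equally far along at the transition state. And along the path, do they change together or one after the other? Along the path N1-C2 and C9-C6 change together. The path has a single stage. Where is each one at its midpoint? C9-C6 is half changed at 50% of the stretch of the path in which the bonds change, and N1-C2 is half changed at 49% of that stretch.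

Now C9-C6 and N1-C2 again. 76% into the stretch of the path in which the bonds change, the electronic energy at B3LYP-D3(BJ)/def2-SVP in the gas phase stands at 9.6 kcal/mol above the complex of the two partners; C9-C6 is 1.85 Å long (bond order 0.79), N1-C2 is 1.82 Å long (0.75). The path goes on beyond the point at 76% of that stretch: the energy there is still 24.5 kcal/mol above the minimum at the product end of the path. The step has a -14.9 kcal/mol reaction energy in electronic energy between the minima at the two ends of the path at B3LYP-D3(BJ)/def2-SVP in the gas phase. This step's reaction energy is better taken from ωB97M-V/def2-TZVP, which on the same geometries gives -25.4 kcal/mol.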